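Take the reaction as drawn, `C/[CH:4]=[CH:3]\N.C=[CH:8][N:9](C)C>>C=[CH:8][CH:4](C)[CH:3](N)[N:9](C)C`: C8-C4 forms, N9-C3 forms, and N9-C8 breaks. What about C3-C4? It drops to a single bond. Now follow the atoms. The nitrogen N9, with its two methyl groups, leaves C8 and ends up on C3, the carbon that carries the amino group. C8, with its methylene end, ends up on C4, the carbon that carries the methyl group. At the transition state the reacting atoms C8, C4, C3 and N9 form a ring of four atoms.

Where do the structures come from? The saddle point and the minima on both sides were optimised at B3LYP-D3(BJ)/def2-SVP, in gas phase, and every other level you meet today is a single point on those structures. That leaves you two open questions. How high is this saddle point? And how far does the number differ from one level to another?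

For the numbers to come, the level is B3LYP-D3(BJ)/def2-SVP in the gas phase and the energies are given in electronic energy, unless something else is named; a barrier is counted from the separated molecules. Start with the level of the structures, where the calculation finds a barrier in electronic energy above the separated molecules at B3LYP-D3(BJ)/def2-SVP in the gas phase that comes to 53.6 kcal/mol.

What do the single points give? The first one yields a barrier in electronic energy above the separated molecules at B3LYP/def2-SVP//B3LYP-D3(BJ)/def2-SVP in the gas phase that comes to 62.2 kcal/mol. The second one brings a barrier in electronic energy above the separated molecules at M06-2X/def2-TZVP//B3LYP-D3(BJ)/def2-SVP in the gas phase that comes to 58.3 kcal/mol.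

Now set each of these against the level of the structures, in the same order. Going from B3LYP-D3(BJ)/def2-SVP to B3LYP/def2-SVP//B3LYP-D3(BJ)/def2-SVP, in electronic energy in the gas phase, raises the barrier, counted from the separated molecules, by 8.6 kcal/mol. And the second single point? Going from B3LYP-D3(BJ)/def2-SVP to M06-2X/def2-TZVP//B3LYP-D3(BJ)/def2-SVP, in electronic energy in the gas phase, raises the barrier, counted from the separated molecules, by 4.6 kcal/mol.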